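The ring of `C[N:1]1C[C:5](N)=[CH:7]C[C:3]1=O` has six members. N1 carries a methyl group and is bonded to the carbonyl carbon C3. On the other side of N1 a methylene group leads to C5, which bears an amino group and is doubly bonded to C7. C7 carries one hydrogen, and a second methylene group joins it to C3.

What has to change to reach `CN1C[C@@]1(N)[C@H]1CC1=O`? The labelled reaction is `C[N:1]1C[C:5](N)=[CH:7]C[C:3]1=O>>C[N:1]1C[C@@:5]1(N)[C@H:7]1C[C:3]1=O`. N1-C3 breaks. N1-C5 forms, so a ring of three atoms closes from N1, its methylene neighbour and C5. C3-C7 forms, so a second ring of three atoms closes from C3, C7 and the methylene group between them, with the carbonyl oxygen still on C3. C5-C7 drops to a single bond and is the link between the two small rings. At the saddle point the reacting atoms N1, C3, C7 and C5 form a ring of four atoms.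

How high is the barrier of this step, and how much does the number move when the level changes? For what comes next, energies are given in electronic energy at B3LYP-D3(BJ)/def2-SVP in the gas phase, unless something else is named, and a barrier is counted from the minimum at the reactant end of the path. The saddle point and the minima on both sides were optimised at B3LYP-D3(BJ)/def2-SVP, and every other level is a single point on those structures.

What does the dispersion term contribute? The calculation gives that at B3LYP-D3(BJ)/def2-SVP, in electronic energy, the D3(BJ) dispersion term lowers the barrier, counted from the minimum at the reactant end of the path, by 1.1 kcal/mol.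

What does the step to the next level do? According to the calculation, in electronic energy in the gas phase, the change from B3LYP-D3(BJ)/def2-SVP to M06-2X/def2-TZVP//B3LYP-D3(BJ)/def2-SVP raises the barrier, counted from the minimum at the reactant end of the path, by 2.1 kcal/mol.

And the remaining level? Here the calculation gives that in electronic energy in the gas phase, the change from B3LYP-D3(BJ)/def2-SVP to ωB97M-V/def2-TZVP//B3LYP-D3(BJ)/def2-SVP raises the barrier, counted from the minimum at the reactant end of the path, by 1.6 kcal/mol.

Where do the barriers themselves stand? The calculation finds that, keeping the structures of the saddle point and of the minima on both sides as B3LYP-D3(BJ)/def2-SVP gave them, the barrier in electronic energy above the minimum at the reactant end of the path in the gas phase is 93.7 kcal/mol at B3LYP-D3(BJ)/def2-SVP, 94.7 kcal/mol at B3LYP/def2-SVP, 95.8 kcal/mol at M06-2X/def2-TZVP and 95.3 kcal/mol at ωB97M-V/def2-TZVP.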